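In `N#C[C:3](=[CH2:8])[CH-:9][N+:1]#[C:4]c1ccc(Br)cc1>>N#C[C:3]1=[CH:9][N:1]=[C:4](c2ccc(Br)cc2)[CH2:8]1`, a cyano group sits on C3 and a bromophenyl group on C4. C3 also carries the methylene end C8 through a double bond. C9, which stands between C3 and N1, bears one hydrogen and the formal negative charge. N1 bears the formal positive charge and is joined to C4 by a triple bond.

Which bonds must change as drawn? C4-C8 forms as a new bond and joins the carbon with the bromophenyl group to the methylene end. C3-C8 drops to a single bond, N1-C4 drops to a double bond, and C9-C3 rises to a double bond. The product is a five-membered ring that keeps both the cyano group and the bromophenyl group.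

The step drawn here, read from left to right, is a 1,5-electrocyclisation of a C-vinyl nitrile ylide.

How high is the saddle point on the way to that ring, and does its height stay put when the kind of energy or the starting point of the count is changed? For what follows, here the level is ωB97M-V/def2-TZVP//B3LYP-D3(BJ)/def2-SVP in the gas phase, energies are told in electronic energy and a barrier is measured from the reactant at its lowest located minimum, save where something else is named. The saddle point lies at an 8.6 kcal/mol barrier above the reactant at its lowest located minimum, in electronic energy at ωB97M-V/def2-TZVP//B3LYP-D3(BJ)/def2-SVP in the gas phase.

What does vibration add to this height? Zero-point energy is the vibrational energy that a molecule retains even in its lowest vibrational state. The saddle point then carries an 8.4 kcal/mol barrier above the reactant at its lowest located minimum, in electronic energy with zero-point energy at ωB97M-V/def2-TZVP//B3LYP-D3(BJ)/def2-SVP in the gas phase. At B3LYP-D3(BJ)/def2-SVP in the gas phase, electronic energy with zero-point energy in place of electronic energy moves the barrier, counted from the reactant at its lowest located minimum, by 0.2 kcal/mol: the two values count as about the same.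

Does the enthalpy move the height? The climb comes out as a 7.8 kcal/mol barrier above the reactant at its lowest located minimum, in enthalpy at ωB97M-V/def2-TZVP//B3LYP-D3(BJ)/def2-SVP in the gas phase. At B3LYP-D3(BJ)/def2-SVP in the gas phase, enthalpy in place of electronic energy moves the barrier, counted from the reactant at its lowest located minimum, by 0.8 kcal/mol: the two values count as about the same.

And the free energy? Next comes a 9.8 kcal/mol barrier above the reactant at its lowest located minimum, in free energy (harmonic, 1 atm) at ωB97M-V/def2-TZVP//B3LYP-D3(BJ)/def2-SVP in the gas phase. At B3LYP-D3(BJ)/def2-SVP in the gas phase, free energy (harmonic, 1 atm) in place of electronic energy raises the barrier, counted from the reactant at its lowest located minimum, by 1.2 kcal/mol.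

How do the low modes bear on that free energy? Their treatment brings a 9.2 kcal/mol barrier above the reactant at its lowest located minimum, in free energy (low modes after Grimme, 1 atm) at ωB97M-V/def2-TZVP//B3LYP-D3(BJ)/def2-SVP in the gas phase. At B3LYP-D3(BJ)/def2-SVP in the gas phase, free energy (low modes after Grimme, 1 atm) in place of electronic energy moves the barrier, counted from the reactant at its lowest located minimum, by 0.6 kcal/mol: the two values count as about the same.

What remains is the standard state. One count stands at a 9.8 kcal/mol barrier above the reactant at its lowest located minimum, in free energy (harmonic, 1 M) at ωB97M-V/def2-TZVP//B3LYP-D3(BJ)/def2-SVP in the gas phase. Its partner with the treated low modes stands at a 9.2 kcal/mol barrier above the reactant at its lowest located minimum, in free energy (low modes after Grimme, 1 M) at ωB97M-V/def2-TZVP//B3LYP-D3(BJ)/def2-SVP in the gas phase.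

From where is the height counted? The step starts from one molecule, with no partner to separate from. The path begins at a minimum of its own, and from that start the calculation has an 8.6 kcal/mol barrier above the minimum at the reactant end of the path, in electronic energy at ωB97M-V/def2-TZVP//B3LYP-D3(BJ)/def2-SVP in the gas phase.

Where does the step lead? The ring closure ends with a -53.4 kcal/mol reaction energy between the minima at the two ends of the path, in electronic energy at ωB97M-V/def2-TZVP//B3LYP-D3(BJ)/def2-SVP in the gas phase. The calculation also has a -46.4 kcal/mol reaction energy between the minima at the two ends of the path, in electronic energy at B3LYP-D3(BJ)/def2-SVP in the gas phase.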